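Which bonds have to be made and broken in `C1CC1[N+:3](=[CH2:8])[O-:1].N#CC[N:9]=[CH2:4]>>N#CC[N:9]1[O:1][N:3](C2CC2)[CH2:8][CH2:4]1`, and what does each molecule look like atom by atom?

Two bonds have to be made, C8-C4 and O1-N9, while the double bonds C8-N3 and C4-N9 each drop to a single bond, and no atom leaves its partner outright.

The step drawn here, read from left to right, is a 1,3-dipolar cycloaddition of a nitrone to an imine.

This way round is one of two ways in which these two partners could add; calculation alone does not settle which way such partners take in an experiment.

Take the nitrone, `[CH2:8]=[N+:3]([O-:1])C1CC1`, atom by atom. N3 is the middle atom of the dipole and bears a formal positive charge; it holds O1, which bears a formal negative charge, the methylene carbon C8 through the double bond, and a cyclopropyl group through a single bond. The imine, `[CH2:4]=[N:9]CC#N`, has its double bond between the methylene carbon C4 and N9, and N9 bears a cyanomethyl group. In the product, `N#CC[N:9]1[CH2:4][CH2:8][N:3](C2CC2)[O:1]1`, the atoms N9, O1, N3, C8 and C4 make up a saturated five-membered ring, with O1 between the two nitrogens and with C8 and C4 as two adjacent methylene groups. Each ring nitrogen has three single bonds, one of them to O1, and the formal charges on N3 and O1 are gone, leaving a neutral molecule.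

By reaction energy is meant the difference between the separate, relaxed molecules of the two sides; the geometries come from B3LYP-D3(BJ)/def2-SVP and stay the same at both levels; all energies are electronic energies in the gas phase.

This step's reaction energy is -0.6 kcal/mol at B3LYP-D3(BJ)/def2-SVP and -3.2 kcal/mol at ωB97M-V/def2-TZVP: a shift of -2.6 kcal/mol.

Within the class, over 73 counted steps, shifts run from -5.4 kcal/mol to -1.5 kcal/mol in eight cases of ten, with a median of -2.9 kcal/mol; not among those counted, this step lies inside that span.

With a further step of this class in hand, the class's rule gives that step's reaction energy at ωB97M-V/def2-TZVP as the one at B3LYP-D3(BJ)/def2-SVP less 2.9 kcal/mol, give or take 2.5 kcal/mol (how far that span reaches from its median); it is the shift's spread that the margin measures: how near either level comes to the true value is another matter.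

On this step: -0.6 kcal/mol less 2.9 kcal/mol gives -3.5 kcal/mol, where ωB97M-V/def2-TZVP gives -3.2 kcal/mol; the two values lie 0.3 kcal/mol apart, inside the margin.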